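At the reactant end of the path stands a single molecule, `C=[C:6]([C:7](=O)[NH2:4])/[CH:5]=[CH:8]\N`. C6 carries three things: a terminal methylene group, the amide carbon C7, and the vinyl carbon C5. C5 is doubly bonded to C8, and C8 bears an amino group. On the amide side, C7 is bonded to its oxygen and to N4, and H4 is one of the hydrogens on N4. The products are `O=[C:7]=[NH:4]` and `C=[C:6]=[CH:5][CH2:8]N`. Reading the two sides against each other gives the list of changes. H4 leaves the amide nitrogen, so N4-H4 breaks. The same hydrogen arrives at the carbon that bears the amino group, so C8-H4 forms. The amide carbon departs from the chain, so C7-C6 breaks. Around these three events the multiple bonds are redrawn. C7-N4 rises to a double bond. C6-C5 rises to a double bond, which makes C6 the central carbon of an allene. C5-C8 drops to a single bond. The atoms N4, H4, C8, C5, C6 and C7 are linked one to the next, and at the transition state the reacting atoms form a ring of six atoms.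

The drawn structures leave several questions open. Where do H4 and C7 stand near the start of the stretch in which the bonds change? Do the bonds change in one stage or in several? Where on that stretch does the transition state lie, and how high is it?

Two conventions are needed to follow the path. For the energies, unless something else is named, an energy here is an electronic energy at B3LYP-D3(BJ)/def2-SVP in the gas phase, and a barrier is counted from the minimum at the reactant end of the path. For the bonds, bond orders are Wiberg bond orders in the IAO basis.

The place to look near the start is the gap between H4 and C8, beside the two bonds that are to break. In the computed path, 3% into the stretch of the path in which the bonds change, the electronic energy at B3LYP-D3(BJ)/def2-SVP in the gas phase stands at 16.6 kcal/mol above the minimum at the reactant end of the path; C8-H4 is 2.00 Å long (bond order 0.03), N4-H4 is 1.00 Å long (0.87), C7-C6 is 1.67 Å long (0.87).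

On the manner of the change, along the path the bonds change in one stage. Each of the three bonds has its own midpoint. N4-H4 reaches half of its change at 48% of the stretch of the path in which the bonds change, and C7-C6 reaches half of its change at 49% of that stretch. For the new bond, C8-H4 reaches half of its change at 51% of that stretch.

The next question is the position of the saddle point. On this scale the transition state comes at 56% of that stretch. Judged by how far the bond changes have come, the transition state is late.

Beyond the saddle point, the things to inspect are the partner that now holds H4 and the distance between C7 and C6. There, 74% into the stretch of the path in which the bonds change, the electronic energy at B3LYP-D3(BJ)/def2-SVP in the gas phase stands at 66.7 kcal/mol above the minimum at the reactant end of the path; C8-H4 is 1.14 Å long (bond order 0.79), N4-H4 is 1.80 Å long (0.09), C7-C6 is 2.22 Å long (0.19).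

What remains is the height of the saddle point. The path's own level yields a 71.9 kcal/mol barrier in electronic energy above the minimum at the reactant end of the path at B3LYP-D3(BJ)/def2-SVP in the gas phase. A single-point energy on the same geometries gives a 75.6 kcal/mol barrier in electronic energy above the minimum at the reactant end of the path at ωB97M-V/def2-TZVP//B3LYP-D3(BJ)/def2-SVP in the gas phase.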